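Azimine notes, for when I come back to this. Start at the reactant end, with the step as drawn: `CC[N-:1]/[N+:2](C)=[N:6]/C.FC(F)[C:8]#[CH:9]>>CC[N:1]1[N:2](C)[N:6](C)[C:8](C(F)F)=[CH:9]1`.

The step drawn here, read from left to right, is a 1,3-dipolar cycloaddition of an azimine to an alkyne.

On the left stands `CC[N-:1]/[N+:2](C)=[N:6]/C`, a chain of three nitrogens, N1, N2 and N6. N1 carries the ethyl group and the formal negative charge. N2, in the middle, carries a methyl group and the formal positive charge. N6 carries the other methyl group and is double-bonded to N2, while a single bond joins N1 to N2. The other partner is `[CH:9]#[C:8]C(F)F`: C8 carries the difluoromethyl group, C9 carries its one hydrogen, and a triple bond joins the two carbons.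

Now the right side, `CC[N:1]1[CH:9]=[C:8](C(F)F)[N:6](C)[N:2]1C`. Both ends of the nitrogen chain have picked up a carbon: N1 is bonded to C9, and N6 to C8. The product has a five-membered ring of N1, N2, N6, C8 and C9, with no formal charge on any atom. Every group stays on its atom, which puts the difluoromethyl carbon C8 next to N6 and the hydrogen-bearing C9 next to N1.

Two bonds form, N6-C8 and N1-C9. N6-N2 drops to a single bond, and C8-C9 drops to a double bond. N1-N2 is drawn single on both sides.

Those two new bonds are the ones to watch along the path. Unless something else is named, an energy here is an electronic energy at B3LYP-D3(BJ)/def2-SVP in the gas phase, and a barrier is counted from the complex of the two partners. The bond orders are of Wiberg's kind, in the IAO basis.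

Look at the pair N6 and C8 and the pair N1 and C9 on the climb: at 25% of the stretch of the path in which the bonds change the electronic energy at B3LYP-D3(BJ)/def2-SVP in the gas phase is 8.7 kcal/mol above the complex of the two partners, with N6-C8 at 2.53 Å (bond order 0.11), N1-C9 at 2.30 Å (0.16).

Where does the transition state lie? The transition state comes at 44% of the stretch of the path in which the bonds change.

And how far have the bond changes come there? Judged by how far the bond changes have come, the transition state is early.

How high is that point? The climb comes out as a barrier in electronic energy above the complex of the two partners at B3LYP-D3(BJ)/def2-SVP in the gas phase that comes to 11.0 kcal/mol. Beside it stands a barrier in electronic energy above the complex of the two partners at ωB97M-V/def2-TZVP//B3LYP-D3(BJ)/def2-SVP in the gas phase that comes to 14.1 kcal/mol.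

In how many stages does the path run? The path runs in one stage.

Look again at N6-C8 and N1-C9 beyond the transition state: at 75% of the stretch of the path in which the bonds change the electronic energy at B3LYP-D3(BJ)/def2-SVP in the gas phase is 5.4 kcal/mol below the complex of the two partners, with N6-C8 at 1.99 Å (bond order 0.65), N1-C9 at 1.58 Å (0.92).

The point at 75% of that stretch is not the path's end: its energy stands 46.5 kcal/mol above the minimum at the product end of the path. The whole step comes to a reaction energy of -51.9 kcal/mol in electronic energy between the minima at the two ends of the path at B3LYP-D3(BJ)/def2-SVP in the gas phase.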